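Two bonds carry the change drawn in `C/[CH:5]=[CH:9]\[C:2](=[CH2:7])[N:4](O)O>>C[C@@H:5]1[CH-:9][C:2](=[CH2:7])[N+:4]1(O)O`: N4-C5 and C9-C5. The class of this step gathers steps that start from one molecule, drawn from a public data set and recomputed at one level, in each of which, as here, a carbon-nitrogen bond forms and a carbon-carbon double bond becomes a single bond. In the steps of one class the same bonds change and the same ones share an atom; the members have at most 10 non-hydrogen atoms. The reactant is an open-chain conjugated diene, with C7, C2, C9 and C5 in a row and double bonds drawn at C2-C7 and C9-C5. C7 is a methylene end, C9 carries one hydrogen, and C5 carries one hydrogen and a methyl group. C2 is the branch point of the molecule: besides C7 and C9 it carries the nitrogen N4, which is neutral, has three single bonds and bears two hydroxy groups. Across C9-C5 the methyl group and C2 stand cis as drawn. N4 and C5 are linked through C2 and C9, so a bond between them closes a ring within the one molecule. The N4-C5 bond forms, and C9-C5 drops to a single bond; as drawn, no bond breaks. The product has a new ring of four atoms, N4, C5, C9 and C2. In it N4 bears a formal positive charge and its two hydroxy groups, C9 bears a formal negative charge and its hydrogen, and C5 is a stereocentre bearing the methyl group and its hydrogen. Measured from the minimum at the reactant end of the path, the two barriers share one level, B3LYP-D3(BJ)/def2-SVP in the gas phase, which also gave geometries and harmonic frequencies; in this class one molecule passes through the saddle point. The energy that vibrations keep at absolute zero, the zero-point energy, differs between starting point and saddle point: that difference is added to the electronic barrier. In electronic energy the barrier is 64.9 kcal/mol, with zero-point energy 62.3 kcal/mol: this step's correction comes to -2.6 kcal/mol. 77 steps of the class are counted: their median correction is -2.0 kcal/mol, and four of five run from -2.7 kcal/mol to -1.3 kcal/mol; this step's correction lies inside that range. With 2.0 kcal/mol taken off, the electronic barrier met the barrier with zero-point energy within 0.7 kcal/mol in at least four of five counted steps; the same serves for a further step of the class. Applied here the rule yields 62.9 kcal/mol, the calculation 62.3 kcal/mol; that leaves 0.6 kcal/mol, which is inside the margin.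

How often such an estimate holds was counted on some computed cases of the class; for further cases it may hold less often.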